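I start with the bonds in `CCC(=O)c1cccc(-[c:3]2[n:7][s:8][c:6](=O)[o:2]2)c1>>CCC(=O)c1cccc([C:3]#[N+:7][S-:8])c1.O=[C:6]=[O:2]`: C3-O2 breaks and S8-C6 breaks. No new bond between separate atoms is needed. As drawn, from left to right, this step is a loss of carbon dioxide from a 1,3,4-oxathiazol-2-one to a nitrile sulfide.

I read the structures. The left side holds a five-membered ring. Its atoms, in order, are C3, N7, S8, C6 and O2. C6 carries an exocyclic oxygen, and C3 carries the benzene ring with the propanoyl group. With both bonds cut, the ring opens into two molecules. C6 and O2 leave with the exocyclic oxygen as carbon dioxide, and C6-O2 rises to a double bond. C3, N7 and S8 stay on the benzene ring, drawn with a triple bond between C3 and N7, a positive charge on N7 and a negative charge on S8.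

So how high is the saddle point between these two ends? And which number do I mean when I say barrier? I fix the convention now: what follows is electronic energy at ωB97M-V/def2-TZVP on geometries from B3LYP-D3(BJ)/def2-SVP in the gas phase wherever nothing else is named, with each barrier counted from the reactant at its lowest located minimum. On that footing, the step has a barrier of 42.7 kcal/mol in electronic energy above the reactant at its lowest located minimum at ωB97M-V/def2-TZVP//B3LYP-D3(BJ)/def2-SVP in the gas phase.

Now I go through the kinds of energy, one at a time. Adding the zero-point term, I write down a barrier of 40.8 kcal/mol in electronic energy with zero-point energy above the reactant at its lowest located minimum at ωB97M-V/def2-TZVP//B3LYP-D3(BJ)/def2-SVP in the gas phase. Next comes a barrier of 41.3 kcal/mol in enthalpy above the reactant at its lowest located minimum at ωB97M-V/def2-TZVP//B3LYP-D3(BJ)/def2-SVP in the gas phase.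

The free energy of activation is the free-energy difference between the saddle point and the reactant, the quantity that enters the rate constant of the step. Here the calculation has a barrier of 39.4 kcal/mol in free energy (harmonic, 1 atm) above the reactant at its lowest located minimum at ωB97M-V/def2-TZVP//B3LYP-D3(BJ)/def2-SVP in the gas phase. Treating the low modes separately, I get a barrier of 40.0 kcal/mol in free energy (low modes after Grimme, 1 atm) above the reactant at its lowest located minimum at ωB97M-V/def2-TZVP//B3LYP-D3(BJ)/def2-SVP in the gas phase. Then I change the standard state and note a barrier of 39.4 kcal/mol in free energy (harmonic, 1 M) above the reactant at its lowest located minimum at ωB97M-V/def2-TZVP//B3LYP-D3(BJ)/def2-SVP in the gas phase. With both changes in place, I note a barrier of 40.0 kcal/mol in free energy (low modes after Grimme, 1 M) above the reactant at its lowest located minimum at ωB97M-V/def2-TZVP//B3LYP-D3(BJ)/def2-SVP in the gas phase.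

Next I keep the geometries and change the method. On the geometries optimised at B3LYP-D3(BJ)/def2-SVP, the saddle point's and those of the minima on both sides, the barrier in electronic energy above the reactant at its lowest located minimum in the gas phase comes to 35.4 kcal/mol at B3LYP-D3(BJ)/def2-SVP, 34.2 kcal/mol at B3LYP-D3(BJ)/def2-TZVP, 39.0 kcal/mol at ωB97X-D/6-311+G(d,p) and 42.7 kcal/mol at ωB97M-V/def2-TZVP. I take the geometry's own level as my reference, and going from B3LYP-D3(BJ)/def2-SVP to B3LYP-D3(BJ)/def2-TZVP//B3LYP-D3(BJ)/def2-SVP, in electronic energy in the gas phase, lowers the barrier, counted from the reactant at its lowest located minimum, by 1.2 kcal/mol. I repeat the comparison for the other functional: going from B3LYP-D3(BJ)/def2-SVP to ωB97X-D/6-311+G(d,p)//B3LYP-D3(BJ)/def2-SVP, in electronic energy in the gas phase, raises the barrier, counted from the reactant at its lowest located minimum, by 3.6 kcal/mol.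

One more variation remains. I begin here: going from the gas phase to a conductor-like polarizable continuum model of acetonitrile at B3LYP-D3(BJ)/def2-SVP, in electronic energy, lowers the barrier, counted from the reactant at its lowest located minimum, by 1.1 kcal/mol. I keep that solvent and change the model: going from the gas phase to the SMD (solvation model based on density) continuum model of acetonitrile at B3LYP-D3(BJ)/def2-SVP, in electronic energy, lowers the barrier, counted from the reactant at its lowest located minimum, by 1.5 kcal/mol. I change the solvent: going from the gas phase to a conductor-like polarizable continuum model of toluene at B3LYP-D3(BJ)/def2-SVP, in electronic energy, moves the barrier, counted from the reactant at its lowest located minimum, by 0.5 kcal/mol, which counts as about the same. I change the model once again: going from the gas phase to the SMD (solvation model based on density) continuum model of toluene at B3LYP-D3(BJ)/def2-SVP, in electronic energy, moves the barrier, counted from the reactant at its lowest located minimum, by 0.9 kcal/mol, which counts as about the same.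

Where does the step lead? The step has a reaction energy in electronic energy between the minima at the two ends of the path at B3LYP-D3(BJ)/def2-SVP in the gas phase that comes to 8.3 kcal/mol. It also has a reaction energy in electronic energy between the minima at the two ends of the path at ωB97M-V/def2-TZVP//B3LYP-D3(BJ)/def2-SVP in the gas phase that comes to 17.5 kcal/mol.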